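Look at the labels in `F[C@@H:9]([CH2:7][CH:1]=[CH2:2])[C:8](F)=[CH2:3]>>F/[CH:9]=[C:8](/F)[CH2:3][CH2:2][CH:1]=[CH2:7]`: C2-C3 has to form and C7-C9 has to break. C9 carries one fluorine and stands between C7 and C8, and C8 carries the other fluorine. C7 is a methylene carbon tied to C1, and C3 is a methylene end on C8. Two drawn double bonds have to move as well. On the side of C1, C1-C7 rises to a double bond and C2-C1 drops to a single bond. On the side of C8, C9-C8 rises to a double bond and C8-C3 drops to a single bond. The step drawn here, read from left to right, is a Cope rearrangement.

The saddle point and the minima on both sides were optimised at B3LYP-D3(BJ)/def2-SVP in gas phase, and every other level here is a single point on those geometries. At the saddle point the reacting atoms form a ring of six atoms, in a chair. How high is the barrier to this step? How far does that number differ when the level changes and the geometries stay put? And what is the reaction energy at each level?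

For all that comes now, unless the sentence names something else, read every energy as electronic energy at B3LYP-D3(BJ)/def2-SVP in the gas phase and every barrier as measured from the reactant at its lowest located minimum. The shifts come ahead of the barriers themselves. Begin with the level that keeps the functional of the geometry and swaps the basis set. Set against B3LYP-D3(BJ)/def2-SVP, B3LYP-D3(BJ)/6-31G(d)//B3LYP-D3(BJ)/def2-SVP moves the barrier, counted from the reactant at its lowest located minimum, by 0.7 kcal/mol: the two values count as about the same; both barriers are in electronic energy in the gas phase. Now a second functional, with the basis set of that last level. Set against B3LYP-D3(BJ)/def2-SVP, M06-2X/6-31G(d)//B3LYP-D3(BJ)/def2-SVP raises the barrier, counted from the reactant at its lowest located minimum, by 2.3 kcal/mol; both barriers are in electronic energy in the gas phase. The same functional with another basis set comes next. Set against B3LYP-D3(BJ)/def2-SVP, M06-2X/def2-TZVP//B3LYP-D3(BJ)/def2-SVP raises the barrier, counted from the reactant at its lowest located minimum, by 3.3 kcal/mol; both barriers are in electronic energy in the gas phase. A third functional comes in with that basis set. Set against B3LYP-D3(BJ)/def2-SVP, PBE0-D3(BJ)/def2-TZVP//B3LYP-D3(BJ)/def2-SVP moves the barrier, counted from the reactant at its lowest located minimum, by 0.3 kcal/mol: the two values count as about the same; both barriers are in electronic energy in the gas phase. The final level takes a fourth functional with the basis set of the geometry. Set against B3LYP-D3(BJ)/def2-SVP, ωB97X-D/def2-SVP//B3LYP-D3(BJ)/def2-SVP raises the barrier, counted from the reactant at its lowest located minimum, by 4.7 kcal/mol; both barriers are in electronic energy in the gas phase.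

Now the barriers themselves, level by level, in that order. In the calculation, the barrier in electronic energy above the reactant at its lowest located minimum in the gas phase, always with the saddle point and the minima on both sides as optimised at B3LYP-D3(BJ)/def2-SVP, comes to 35.7 kcal/mol at B3LYP-D3(BJ)/def2-SVP, 35.0 kcal/mol at B3LYP-D3(BJ)/6-31G(d), 38.0 kcal/mol at M06-2X/6-31G(d), 39.0 kcal/mol at M06-2X/def2-TZVP, 35.4 kcal/mol at PBE0-D3(BJ)/def2-TZVP and 40.4 kcal/mol at ωB97X-D/def2-SVP.

The reaction energy is the remaining question, and it comes in the same order of levels. The step carries a reaction energy of 3.9 kcal/mol in electronic energy between the reactant and the product, each at its lowest located minimum at B3LYP-D3(BJ)/def2-SVP in the gas phase, and next to it stands a reaction energy of 4.0 kcal/mol in electronic energy between the reactant and the product, each at its lowest located minimum at B3LYP-D3(BJ)/6-31G(d)//B3LYP-D3(BJ)/def2-SVP in the gas phase. The second functional gives a reaction energy of 4.6 kcal/mol in electronic energy between the reactant and the product, each at its lowest located minimum at M06-2X/6-31G(d)//B3LYP-D3(BJ)/def2-SVP in the gas phase and then a reaction energy of 4.8 kcal/mol in electronic energy between the reactant and the product, each at its lowest located minimum at M06-2X/def2-TZVP//B3LYP-D3(BJ)/def2-SVP in the gas phase. Beside those stand a reaction energy of 3.6 kcal/mol in electronic energy between the reactant and the product, each at its lowest located minimum at PBE0-D3(BJ)/def2-TZVP//B3LYP-D3(BJ)/def2-SVP in the gas phase and a reaction energy of 3.6 kcal/mol in electronic energy between the reactant and the product, each at its lowest located minimum at ωB97X-D/def2-SVP//B3LYP-D3(BJ)/def2-SVP in the gas phase.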